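Student: If I quote a barrier for this ring closure, how much does the number depend on the level I quote it at?

Tutor: Start with the ring of atoms in which the bonds change. At the saddle point the changing bonds make a ring of all the carbons, while the carbons that join also form a ring of three atoms with the spectator nitrogen, and the step that passes through this saddle point is `O[c:6]1[nH][cH:1][cH:4][cH:9]1>>O[C@:6]12N[C@H:1]1[CH:4]=[CH:9]2`. Read the reactant `O[c:6]1[nH][cH:1][cH:4][cH:9]1` as drawn. It is a five-membered ring that holds one nitrogen. C6 carries the hydroxyl group and is bonded to that nitrogen, and C1 is bonded to the same nitrogen on its other side. C4 and C9 complete the carbon chain between C1 and C6.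

In the product `O[C@:6]12N[C@H:1]1[CH:4]=[CH:9]2` a new bond C6-C1 forms across the ring. C6-C9 drops to a single bond, C9-C4 rises to a double bond, and C1-C4 drops to a single bond. So the five-membered ring becomes two fused rings that share the new bond.

The saddle point and the minima on both sides of it were optimised at B3LYP-D3(BJ)/def2-SVP in the gas phase. Each of the other levels is a single point on those geometries. Two questions are open. What does the barrier do when the same functional and basis set are kept and only the correction term in the name is left out? And what does it do on going to ωB97M-V/def2-TZVP?

Before any energy, the convention: unless something else is named, an energy here is an electronic energy at B3LYP-D3(BJ)/def2-SVP in the gas phase, and a barrier is counted from the minimum at the reactant end of the path.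

Take the shifts before the barriers, in the order just named. For the level nearest in name, set against B3LYP-D3(BJ)/def2-SVP, B3LYP/def2-SVP//B3LYP-D3(BJ)/def2-SVP moves the barrier, counted from the minimum at the reactant end of the path, by 0.3 kcal/mol, which counts as about the same, both in electronic energy in the gas phase. For the other level, set against B3LYP-D3(BJ)/def2-SVP, ωB97M-V/def2-TZVP//B3LYP-D3(BJ)/def2-SVP lowers the barrier, counted from the minimum at the reactant end of the path, by 3.3 kcal/mol, both in electronic energy in the gas phase.

With the shifts in hand you can look at the barriers themselves. For this closure of C6 onto C1, the barrier in electronic energy above the minimum at the reactant end of the path in the gas phase, always with the saddle point and the minima on both sides as optimised at B3LYP-D3(BJ)/def2-SVP, comes to 99.9 kcal/mol at B3LYP-D3(BJ)/def2-SVP, 99.6 kcal/mol at B3LYP/def2-SVP and 96.6 kcal/mol at ωB97M-V/def2-TZVP.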